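Student: What happens to the bonds when this pyridine-bearing cyclobutanone comes apart, and how high is the barrier?

Tutor: Start with the drawing, and read it slowly: `O=[C:8]1[CH2:9][C@@H:3](c2ccccn2)[CH2:6]1>>O=[C:8]=[CH2:9].c1ccc([CH:3]=[CH2:6])nc1`. The reactant is a four-membered ring. C8 carries the carbonyl oxygen, and C9 and C6 are the two methylene groups on either side of it. C3 stands across the ring from C8 and bears the pyridine ring, attached through the pyridine carbon next to nitrogen. So C9 sits next to the carbonyl group, and C3 carries the aromatic substituent. Two bonds break: C9-C3 and C6-C8. On the right of the arrow, C9-C8 rises to a double bond in the ketene, and C3-C6 rises to a double bond in the alkene.

As drawn, from left to right, this step is a [2+2] cycloreversion of a cyclobutanone to a ketene and an alkene.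

From these structures alone, one would expect the two breaking bonds to behave differently. The forecaster reasoned that a stretched C9-C3 would be stabilised at both ends, C9 by the carbonyl group and C3 by the pyridine ring. Breaking C6-C8 should instead leave an unstabilised primary centre at C6 and an acyl centre at C8. So C9-C3 should lengthen first, and C6-C8 should finish breaking on the descent toward the products. The forecaster pictured two stages through a single transition state. The forecaster judged that the step would be clearly uphill, since a ketene would be a high-energy product. The forecaster concluded that the transition state would be late. It expected the pyridine and carbonyl stabilisation to lower the barrier from the unsubstituted case.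

Now let us walk along the path, from the ring toward the two fragments. For all that comes next, energies are given in electronic energy at B3LYP-D3(BJ)/def2-SVP in the gas phase, unless something else is named, and a barrier is counted from the minimum at the reactant end of the path. Charges are IAO charges and bond orders are Wiberg bond orders in the IAO basis.

Keep your eye on C9-C3 and C6-C8: 24% into the stretch of the path in which the bonds change, the electronic energy at B3LYP-D3(BJ)/def2-SVP in the gas phase stands at 32.2 kcal/mol above the minimum at the reactant end of the path; C9-C3 is 2.16 Å long (bond order 0.65), C6-C8 is 1.54 Å long (0.92).

Where does the transition state lie? The transition state comes at 65% of the stretch of the path in which the bonds change. The blind forecast that the transition state would be late does not hold: judged by how far the bond changes have come at the transition state, 56% on average (under 40% early, over 60% late), the transition state is central; the per cent of the stretch says where it lies on the way, which is another measure.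

And do the two breaking bonds change together or one after the other? The blind forecast that C9-C3 would change before C6-C8 along the path holds: along the path C6-C8 lags behind C9-C3. C9-C3 is half changed at 37% of the stretch of the path in which the bonds change, and C6-C8 is half changed at 72% of that stretch.

How many stages does the path have? The blind forecast that the path would run in two stages does not hold: the path has a single stage.

How high is the top of the path? The calculation gives a barrier of 49.9 kcal/mol in electronic energy above the minimum at the reactant end of the path at ωB97M-V/def2-TZVP//B3LYP-D3(BJ)/def2-SVP in the gas phase. Beside it stands the path's own figure, a barrier of 41.0 kcal/mol in electronic energy above the minimum at the reactant end of the path at B3LYP-D3(BJ)/def2-SVP in the gas phase. The blind forecast of 52.0 kcal/mol for the barrier in electronic energy above the minimum at the reactant end of the path at B3LYP-D3(BJ)/def2-SVP in the gas phase came out 11.0 kcal/mol too high.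

Look once more at C9-C3 and C6-C8: 98% into the stretch of the path in which the bonds change, the electronic energy at B3LYP-D3(BJ)/def2-SVP in the gas phase stands at 28.7 kcal/mol above the minimum at the reactant end of the path; C9-C3 is 2.95 Å long (bond order 0.02), C6-C8 is 2.41 Å long (0.09).

At 98% of that stretch the path is not yet at its end: the energy there lies 10.1 kcal/mol above the minimum at the product end of the path. The step as a whole comes to a reaction energy of 18.6 kcal/mol in electronic energy between the minima at the two ends of the path at B3LYP-D3(BJ)/def2-SVP in the gas phase.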